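`Clc1ccc([C:7]#[N+:1][S-:2])cc1.CS[CH:3]=[CH2:5]>>CS[C@@H:3]1[S:2][N:1]=[C:7](c2ccc(Cl)cc2)[CH2:5]1`

`Clc1ccc([C:7]#[N+:1][S-:2])cc1.c1csc([CH:3]=[CH2:5])n1>>Clc1ccc([C:7]2=[N:1][S:2][C@H:3](c3nccs3)[CH2:5]2)cc1`

The two reactions shown share their class: either one, taken from left to right as drawn, is a 1,3-dipolar cycloaddition of a nitrile sulfide to an alkene.

The one change is the group on C3. In the methylthio member, C3 carries a methylthio group, bonded through its sulfur; in the thiazol-2-yl member, C3 carries a thiazol-2-yl ring, bonded through the ring carbon between that ring's nitrogen and sulfur. The left-hand side of each reaction holds two molecules. One is the same nitrile sulfide in both members: a chlorophenyl ring with its chlorine para to C7, C7 triple-bonded to N1, N1 bonded to S2, a formal plus charge on N1 and a formal minus charge on S2. The other is the alkene, with a double bond between C3 and C5 and C5 as a bare methylene end. The right-hand side holds one molecule, with a five-membered ring of C3, S2, N1, C7 and C5 and no formal charges. Two bonds form in both reactions: C7-C5 and S2-C3. C5-C3 drops to a single bond. C7-N1 is drawn triple on the left and double on the right. No bond breaks as drawn. The varied group stands directly on C3 on each side: an alkene carbon on the left, and on the right the ring carbon bonded to S2 and C5.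

A reaction energy is, for both members, the difference between the separate, relaxed molecules of the two sides, left-hand side subtracted from right-hand side; lower means further towards the negative; at 1.0 kcal/mol or less apart, two reaction energies are too close to call; structures are not part of the comparison: reactants and products are those of B3LYP-D3(BJ)/def2-SVP, and so are the harmonic frequencies; what is compared throughout is the reaction energy at B3LYP-D3(BJ)/def2-SVP in the gas phase; each free energy is that of ideal gases at 1 atm and 298.15 K; two molecules end as one in both reactions: translation and rotation are given up for vibration, a loss of entropy that the free energy counts and the electronic energy does not.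

For the reaction energy in electronic energy the calculation returns -47.0 kcal/mol for the methylthio member and -42.9 kcal/mol for the thiazol-2-yl member; the difference comes to 4.1 kcal/mol, and the lower value belongs to the methylthio member.

In free energy, -29.0 kcal/mol is computed as the reaction energy of the methylthio member, -26.1 kcal/mol as that of the thiazol-2-yl member: a difference of 2.9 kcal/mol, and the methylthio member lies lower.

Subtracting the methylthio member's reaction energy from the thiazol-2-yl member's gives the energy of a formal exchange: the thiazol-2-yl member's reaction forwards, the methylthio member's backwards.

On going from electronic energy to free energy the reaction energy of the methylthio member shifts by +18.0 kcal/mol, the one of the thiazol-2-yl member by +16.8 kcal/mol; with its sign, the difference is +4.1 kcal/mol before and +2.9 kcal/mol after the change, 1.2 kcal/mol apart.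

From 621 reactions of this class 1,131 pairs were formed and counted: by size, reaction energies shift by 17.4 kcal/mol in the median and differences change by 0.7 kcal/mol; eight in ten differences change by no more than 1.4 kcal/mol; a lower member is named in electronic energy in 879 pairs; in free energy that member stays lower in 802, gives way in none, and the call is too close in 77; this pair is part of that count.

In the case of one more pair from this class, no correction is applied: the difference in electronic energy is taken over in free energy, and eight times out of ten that misses by 1.4 kcal/mol or less; of the 879 ranked pairs the ranking survives in 802; single reaction energies are shifted at least twice as much, 17.4 kcal/mol against 0.7 kcal/mol in the median; the accuracy of the harmonic treatment is not what these counts test.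

This pair: a change of 1.2 kcal/mol in the difference, within the 1.4 kcal/mol that covers eight pairs in ten; the ranking is the same both times: the methylthio member lies lower in electronic energy and in free energy.

How often such an estimate holds was counted on some computed cases of the class; for further cases it may hold less often.

On the same geometries the more reliable ωB97M-V/def2-TZVP gives electronic reaction energies of -54.1 kcal/mol for the methylthio member and -51.1 kcal/mol for the thiazol-2-yl member.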